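Which bonds change between which atoms in the step `CC(C)C[C:2](=[O:1])[Si:6](C)(C)C>>CC(C)C[C:2][O:1][Si:6](C)(C)C`, and what does the calculation give for its barrier? In the reactant `CC(C)C[C:2](=[O:1])[Si:6](C)(C)C`, C2 is a carbonyl carbon with three neighbours. O1 is joined to it by a double bond and bears nothing else. Si6 is the second neighbour of C2, and this silicon carries three methyl groups, which makes it a trimethylsilyl group. The third neighbour of C2 is the methylene carbon of an isobutyl group, whose branch point, a carbon with two methyl groups and one hydrogen, stands next to that methylene. C2 bears no hydrogen. The molecule is neutral and open-chain, with no formal charge on any atom.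

The step drawn here, read from left to right, is a 1,2-shift of silicon from carbon to oxygen in an acylsilane.

The bonds that change all lie among the three atoms C2, O1 and Si6. Si6-O1 forms. Si6-C2 breaks. C2-O1 drops to a single bond. The isobutyl group stays on C2 and the three methyl groups stay on Si6, and the bonds within these groups are the same on both sides of the arrow. In the product `CC(C)C[C:2][O:1][Si:6](C)(C)C`, the new bond is Si6-O1: O1 now bears C2 and Si6, and C2 now bears O1 and the methylene carbon as its two neighbours, a carbene carbon as drawn. This structure is neutral as well, and it holds the same atoms as the reactant, which makes the two isomers.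

Geometries from B3LYP-D3(BJ)/def2-SVP; on them electronic energies in the gas phase, barriers from the reactant at its lowest located minimum. This step's barrier reads 30.2 kcal/mol at M06-2X/def2-TZVP and 29.8 kcal/mol at ωB97M-V/def2-TZVP, a move by -0.4 kcal/mol. Its class, 43 steps computed alike, has a median of -0.2 kcal/mol for that change, with eight of ten from -0.5 kcal/mol to 0.0 kcal/mol: this step lies inside that span. The class's median move, -0.2 kcal/mol, is small: what counts on a next step of this class computed alike is the allowance: the barrier at M06-2X/def2-TZVP with the median added came within 0.3 kcal/mol of the barrier at ωB97M-V/def2-TZVP in eight of ten or more of these steps. This step's own sum, 30.0 kcal/mol, misses its barrier at ωB97M-V/def2-TZVP by 0.2 kcal/mol: within the allowance; taken as it is, the barrier at M06-2X/def2-TZVP misses that at ωB97M-V/def2-TZVP by 0.4 kcal/mol; this step is itself among the 43 steps counted.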